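What could the forecaster see? Only the drawn structures, the list of bonds that change, the method and the medium. What not? Any number from the calculation. I start from the same place.

The reactant is `C[C:3]1=[C:1](C)[C:5](=O)[CH2:6]O1`. It is a five-membered ring with one oxygen in it. C3 and C1 share a double bond, and each of the two carries a methyl group. C5 is the carbonyl carbon. C6 is the methylene carbon, joined to C5 on one side and to the ring oxygen on the other. The product is `C[C:3]1([C:1](C)=[C:5]=O)O[CH2:6]1`. Here C6, C3 and the oxygen make a three-membered ring, and C1 and C5 stand outside it as a ketene unit. I write down the changes. C6-C3 forms. C6-C5 breaks. C3-C1 drops to a single bond. C5-C1 rises to a double bond. The oxygen keeps both of its neighbours. So the methylene carbon moves from one end of the three-carbon unit to the other, and the large ring contracts to the small one.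

Now the forecast. The forecaster pictured an alkyl shift across that three-carbon unit. It reasoned that such a shift could not go smoothly. The transition state would therefore need strongly stretched bonds. The forecaster thought that the ring oxygen would help a little by steadying positive charge at C3. It thought that the carbonyl oxygen could take up electron density as C6 leaves. The forecaster judged the reactant to be the better-off side, since it would keep a conjugated enone in a comfortable ring. The product was expected to pay for its small ring and for the lost conjugation. The forecaster concluded that the step should run uphill, and that the transition state should be late. It expected both changing bonds to be stretched, and it expected the forming one to be a little the shorter of the two. The forecaster argued that these costs should put the barrier high.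

Now the calculation. I take geometry before anything else. At the saddle point the reacting atoms C6, C3, C1 and C5 form a ring of four atoms, and the path runs in one stage. I commit to the new bond. The optimised saddle point has C6-C3 measuring 1.83 Å at the transition state. On this distance, the forecast of 2.05 Å for C6-C3 was 0.22 Å too long. For scale, the finished bond is C6-C3 measuring 1.47 Å at the product end of the path. Next the old bond. It starts as C6-C5 measuring 1.53 Å at the reactant end of the path. The saddle point then shows C6-C5 measuring 2.13 Å at the transition state. The forecast of 2.15 Å for C6-C5 was 0.02 Å too long, which counts as a hit.

How far along is each change? A convention comes in here: the charges are IAO charges and the bond orders are of Wiberg's kind, in the IAO basis, at B3LYP-D3(BJ)/def2-SVP. In these terms C6-C3 stands at 50% of its change in bond order at the transition state, and C6-C5 stands at 66% of its change in bond order. As a mean, the two forming and breaking bonds have made 58% of their change in bond order on average. I also note a synchronicity of 0.86 at the transition state. Where on the path the saddle point lies: the blind forecast that the transition state would be late does not hold: this is a central transition state.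

What is left is the energy. The convention: energies are given in electronic energy at ωB97M-V/def2-TZVP//B3LYP-D3(BJ)/def2-SVP in the gas phase, unless something else is named, and a barrier is counted from the minimum at the reactant end of the path. The two ends of the path are separated by a 38.9 kcal/mol reaction energy in electronic energy between the minima at the two ends of the path at ωB97M-V/def2-TZVP//B3LYP-D3(BJ)/def2-SVP in the gas phase. Then the climb itself, which the calculation puts at an 84.5 kcal/mol barrier in electronic energy above the minimum at the reactant end of the path at ωB97M-V/def2-TZVP//B3LYP-D3(BJ)/def2-SVP in the gas phase. Against that number, the blind forecast of 55.0 kcal/mol for the barrier in electronic energy above the minimum at the reactant end of the path at ωB97M-V/def2-TZVP//B3LYP-D3(BJ)/def2-SVP in the gas phase was 29.5 kcal/mol too low.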